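`C[N+:3]([BH3-:1])=[C:7](C1OCCO1)C1OCCO1>>C[N:3]([BH2:1])[CH:7](C1OCCO1)C1OCCO1`

`CC[C:7](CC)=[N+:3](C)[BH3-:1]>>CC[CH:7](CC)[N:3](C)[BH2:1]`

The pair shown is made of two reactions of a single class: from left to right as drawn, a hydride shift from boron to carbon in the Lewis adduct of a borane and an imine each time.

The single change between the two structures is the pair of groups on C7: two 1,3-dioxolan-2-yl groups in the 1,3-dioxolan-2-yl member, two ethyl groups in the ethyl member. Each of those rings has five atoms, two of them oxygen, and is joined through the carbon that stands between the two oxygens. Each ethyl group is joined through its methylene carbon. On the left-hand side of both reactions stands one molecule: boron B1 carries three hydrogens, H1 among them, and a bond to N3, while N3 carries a methyl group and a double bond to C7. The drawing puts a positive formal charge on N3 and a negative one on B1. On the right-hand side stands one neutral molecule, with two hydrogens on B1. The H1-C7 bond is new there, B1-H1 is lost, and C7-N3 drops to a single bond. In both members the changed groups stand directly on C7, an atom whose bonds change, on each side of the arrow. On the right-hand side C7 carries them beside the former H1 and N3.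

A difference of 1.0 kcal/mol or less is too close to call; above that, the lower reaction energy is the more negative or less positive one; one definition serves both members: right-hand side less left-hand side, taken between the reactant and the product, each at its lowest located minimum; structures are not part of the comparison: reactants and products are those of B3LYP-D3(BJ)/def2-SVP, and so are the harmonic frequencies; neither the level nor the medium changes: each number is a reaction energy at B3LYP-D3(BJ)/def2-SVP in the gas phase; free energy is meant at 298.15 K, with each molecule as an ideal gas at 1 atm.

Taken in electronic energy, the reaction energy is -32.3 kcal/mol in the 1,3-dioxolan-2-yl member's case and -25.3 kcal/mol in the ethyl member's; the two differ by 7.0 kcal/mol, with the 1,3-dioxolan-2-yl member the lower.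

In free energy the reaction energy of the 1,3-dioxolan-2-yl member is -30.8 kcal/mol and that of the ethyl member -23.0 kcal/mol, so that the 1,3-dioxolan-2-yl member lies 7.8 kcal/mol lower.

The difference, the ethyl member's reaction energy less the 1,3-dioxolan-2-yl member's, is what a formal exchange would cost or give: the ethyl member's reaction forwards together with the 1,3-dioxolan-2-yl member's backwards.

On going from electronic energy to free energy the reaction energy of the 1,3-dioxolan-2-yl member shifts by +1.5 kcal/mol, the one of the ethyl member by +2.3 kcal/mol; the difference was +7.0 kcal/mol and becomes +7.8 kcal/mol: a change of 0.8 kcal/mol.

For 115 pairs from 80 reactions of the class, by size, reaction energies shift by 2.0 kcal/mol in the median and differences change by 0.6 kcal/mol; eight in ten differences change by no more than 1.2 kcal/mol; ranking is possible in electronic energy for 79 pairs: in free energy the ranking comes out the same in 63, opposite in none, too close to call in 16; this pair is part of that count.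

If a further pair from the class is to be judged, the difference in electronic energy is kept as the estimate in free energy, with 1.2 kcal/mol either way covering eight cases out of ten; the ranking is kept in 63 of 79 ranked pairs; the 0.6 kcal/mol of a difference compares with 2.0 kcal/mol for a reaction energy on its own: at least double; the counts compare one setting with the other and give no verdict on the harmonic treatment.

This pair: a change of 0.8 kcal/mol in the difference, within the 1.2 kcal/mol that covers eight pairs in ten; in electronic energy as in free energy, the lower reaction energy belongs to the 1,3-dioxolan-2-yl member.

How often such an estimate holds was counted on some computed cases of the class; for further cases it may hold less often.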